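`COC(=O)C[C:1]#[N+:5][S-:7].C[C:3](CC#N)=[CH2:4]>>COC(=O)C[C:1]1=[N:5][S:7][CH2:4][C@:3]1(C)CC#N`

`CCC[C:1]#[N+:5][S-:7].C[C:3](CC#N)=[CH2:4]>>CCC[C:1]1=[N:5][S:7][CH2:4][C@@:3]1(C)CC#N`

One class holds both reactions shown: taken from left to right as drawn, either one is a 1,3-dipolar cycloaddition of a nitrile sulfide to an alkene.

The single change between the two structures is the group on C1: a (methoxycarbonyl)methyl group in the (methoxycarbonyl)methyl member, a propyl group in the propyl member. The left-hand side of each reaction holds two molecules. One is the nitrile sulfide, in which C1 is triple-bonded to N5 and N5 is bonded to S7, with a formal plus charge on N5 and a formal minus charge on S7. The other is the alkene, whose double bond joins C3 to the methylene end C4; C3 carries a methyl group and a cyanomethyl group. The right-hand side of each reaction holds one uncharged molecule with a five-membered ring. The ring runs from C1 through N5, S7, C4 and C3 and back to C1. Two bonds are new on the right-hand side: C1-C3 and S7-C4. C3-C4 drops to a single bond, and C1-N5, drawn triple on the left-hand side, is drawn double on the right-hand side. The changed group stands directly on C1, an atom whose bonds change, on both sides of each reaction. In the (methoxycarbonyl)methyl member, a methylene links C1 to the ester group; in the propyl member, an unbranched chain of three carbons stands on C1.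

The reaction energies compared are electronic ones, from the single level B3LYP-D3(BJ)/def2-SVP; either member's reaction energy is a difference between the separate, relaxed molecules of the two sides: right-hand side less left-hand side; the structures of reactants and products were optimised once, in the gas phase, and both media use them; lower means further towards the negative; at 1.0 kcal/mol or less apart, two reaction energies are too close to call.

The reaction energies in the gas phase are -47.5 kcal/mol (the (methoxycarbonyl)methyl member) and -42.2 kcal/mol (the propyl member), so that the (methoxycarbonyl)methyl member lies 5.3 kcal/mol lower.

The (methoxycarbonyl)methyl member has a reaction energy of -42.8 kcal/mol in a conductor-like polarizable continuum model of acetonitrile, the propyl member one of -38.7 kcal/mol; the (methoxycarbonyl)methyl member's reaction energy is the lower of the two, by 4.1 kcal/mol.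

The difference, the propyl member's reaction energy less the (methoxycarbonyl)methyl member's, is what a formal exchange would cost or give: the propyl member's reaction forwards together with the (methoxycarbonyl)methyl member's backwards.

The (methoxycarbonyl)methyl member's reaction energy shifts by +4.7 kcal/mol between the gas phase and the conductor-like model of acetonitrile; the propyl member's shifts by +3.5 kcal/mol: the difference goes from +5.3 kcal/mol to +4.1 kcal/mol, a change of 1.2 kcal/mol.

From 621 reactions of this class 1,131 pairs were formed and counted: by size, reaction energies shift by 2.7 kcal/mol in the median and differences change by 0.8 kcal/mol; eight in ten differences change by no more than 1.6 kcal/mol; a lower member can be named in the gas phase in 879 pairs: in the conductor-like model of acetonitrile the same member is lower in 811, the other in 2, and the call is too close in 66; that count includes this pair.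

Given a further pair from this class, take the difference as it stands in the gas phase and use that value in the conductor-like model of acetonitrile: eight pairs out of ten stay within 1.6 kcal/mol; in 811 of the 879 ranked pairs the lower member stays the same; single reaction energies are shifted at least twice as much, 2.7 kcal/mol against 0.8 kcal/mol in the median; what is measured is the change of medium, not the error of the continuum model.

Held against that rule, this pair's difference changes by 1.2 kcal/mol, within the rule's 1.6 kcal/mol; and the (methoxycarbonyl)methyl member keeps the lower reaction energy from the gas phase to the conductor-like model of acetonitrile.

How often such an estimate holds was counted on some computed cases of the class; for further cases it may hold less often.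

The gas-phase reaction energies are better taken from ωB97M-V/def2-TZVP, which on the same geometries gives -54.8 kcal/mol for the (methoxycarbonyl)methyl member and -49.3 kcal/mol for the propyl member.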